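Let us begin with what the forecaster had in front of it: the two structures, the bonds that change, the level, the medium and the question asked. It had no number of the calculation, neither a length nor an energy. We put the same thing on our board: `Fc1ccc([C:4]#[N+:6][CH2-:5])cc1.c1csc([C:2]#[CH:7])c1>>Fc1ccc([C:4]2=[N:6][CH2:5][C:2](c3cccs3)=[CH:7]2)cc1`. The step drawn here, read from left to right, is a 1,3-dipolar cycloaddition of a nitrile ylide to an alkyne. Partner A is `[CH2-:5][N+:6]#[C:4]c1ccc(F)cc1`, which bears C4, C5 and N6, and partner B is `[CH:7]#[C:2]c1cccs1`, which bears C2 and C7.

Let us read the drawing slowly, atom by atom. In partner A, C4 carries the fluorophenyl ring and is joined to N6, and N6 is joined to the methylene end C5. The formal charges sit in that chain, plus on N6 and minus on C5. In partner B, the thiophene ring stands on C2, and C7 is the terminal carbon with its hydrogen. The bonds C4-C7 and C5-C2 form in this step. C7-C2 is drawn triple in partner B and double in the product, and C4-N6 is drawn triple in partner A and double in the product. The product carries a five-membered ring of four carbons and one nitrogen, with a carbon-nitrogen double bond and a carbon-carbon double bond.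

From these structures alone, what would one say? The forecaster reasoned that the dipole would be reactive and that the alkyne would be open at one end. It reasoned that the enthalpic part of the barrier should therefore be small. Much of the free energy cost would come from the loss of motion as the complex tightened. The forecaster expected an early transition state with both forming bonds still long. The forecaster reasoned that the terminal carbon C7 would be the easier end to reach. It thought that the ring would shield C2, and C5-C2 should stay the longer of the two distances.

Now we open the calculation and go to the geometry. The path runs in one stage, and the saddle point on it has a single imaginary frequency of 291i cm-1. In the optimised structure we find a C4-C7 distance of 2.35 Å at the transition state. The forecast of 2.22 Å for C4-C7 was 0.13 Å too short, which counts as a hit. The other new bond comes in with a C5-C2 distance of 2.62 Å. The forecast of 2.48 Å for C5-C2 was 0.14 Å too short, which counts as a hit. For scale, the bonds of the finished ring measure a C4-C7 distance of 1.47 Å at the product end of the path and a C5-C2 distance of 1.51 Å. Along the path C4-C7 and C5-C2 change together. The imaginary mode divides its motion between them: of the stretching of the two forming bonds in the imaginary mode, C4-C7 makes up 36%, and of the stretching of the two forming bonds in the imaginary mode, C5-C2 makes up 64%.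

We add one convention to the board: by bond order is meant the Wiberg bond order in the IAO basis, by charge the IAO charge, at B3LYP-D3(BJ)/def2-SVP. How far have the new bonds come at the saddle point? The structure carries C4-C7 with a bond order of 0.25 at the transition state and C5-C2 with a bond order of 0.16. Inside the partners we read C7-C2 with a bond order of 2.55 and C5-N6 with a bond order of 1.51. Set against the whole path, C4-C7 stands at 21% of its change in bond order, and C5-C2 stands at 16% of its change in bond order. The two forming bonds have made 19% of their change in bond order on average. The blind forecast that the transition state would be early holds: this is an early transition state.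

Which way does charge move between the partners? Partner A has given up 0.16 e of charge at the transition state, and partner B has taken up 0.16 e of charge at the transition state. Atom by atom, we pair each value from the start of the path with its value at the saddle point. For C4 we write a charge of -0.10 e on C4 at the reactant end of the path beside a charge of 0.03 e on C4 at the transition state. For C5 we write a charge of -0.27 e on C5 at the reactant end of the path beside a charge of -0.23 e on C5 at the transition state. On the alkyne, C7 has a charge of -0.20 e on C7 at the reactant end of the path beside a charge of -0.21 e on C7 at the transition state. Its neighbour C2 has a charge of -0.05 e on C2 at the reactant end of the path beside a charge of -0.08 e on C2 at the transition state.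

Now the frontier orbitals. Partner A brings the HOMO of partner A at -5.5 eV at B3LYP-D3(BJ)/def2-SVP and the LUMO of partner A at -1.6 eV at B3LYP-D3(BJ)/def2-SVP. Partner B brings the HOMO of partner B at -6.3 eV at B3LYP-D3(BJ)/def2-SVP and the LUMO of partner B at -1.3 eV at B3LYP-D3(BJ)/def2-SVP. Pairing them across the two partners, the gap from the HOMO of partner B to the LUMO of partner A at B3LYP-D3(BJ)/def2-SVP, 4.7 eV, is larger than the gap from the HOMO of partner A to the LUMO of partner B at B3LYP-D3(BJ)/def2-SVP, 4.3 eV.

Now the energies, and with them our convention: the level is ωB97M-V/def2-TZVP//B3LYP-D3(BJ)/def2-SVP in the gas phase, the energies are given in free energy (harmonic, 1 atm) and a barrier is counted from the complex of the two partners, unless something else is named. For the step as drawn we have a reaction energy of -82.7 kcal/mol between the minima at the two ends of the path, in free energy (harmonic, 1 atm) at ωB97M-V/def2-TZVP//B3LYP-D3(BJ)/def2-SVP in the gas phase. What remains is the climb to the saddle point, and the calculation places it at a 15.8 kcal/mol barrier above the complex of the two partners, in free energy (harmonic, 1 atm) at ωB97M-V/def2-TZVP//B3LYP-D3(BJ)/def2-SVP in the gas phase. The blind forecast of 14.0 kcal/mol for the barrier in free energy (harmonic, 1 atm) above the complex of the two partners at ωB97M-V/def2-TZVP//B3LYP-D3(BJ)/def2-SVP in the gas phase was 1.8 kcal/mol too low, which counts as a hit.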